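The forecaster thought of the ring before anything else. Here is the step as drawn: `CCOC(=O)[C:7]1=[C:8](C)[CH2:1][S@@:2](=O)[O:9][CH2:6]1>>CCOC(=O)[C:7]([C:8](C)=[CH2:1])=[CH2:6].O=[S:2]=[O:9]`. The ring on the left has six atoms: C1, S2, O9, C6, C7 and C8. C7 and C8 share its double bond, C7 carries the ester group, C8 carries a methyl group, and S2 bears one further oxygen outside the ring. Two bonds break, C1-S2 and C6-O9, and S2 leaves with O9 and that further oxygen as sulfur dioxide. On the right C1-C8, C7-C6 and O9-S2 are double bonds and C8-C7 is a single bond. The step drawn here, read from left to right, is a retro-hetero-Diels-Alder loss of sulfur dioxide from a sultine to a diene.

What must a careful reader ask from here? Three things: how high the barrier stands, how long the two breaking bonds are at the transition state, and where the transition state lies on the path.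

The forecaster reasoned that the two breaking bonds would behave very differently. It expected the long, weak C1-S2 to be stretched far at the transition state. The stronger, shorter C6-O9 should be stretched only moderately. The forecaster thought the ester group on C7 would extend conjugation into the forming diene and lower the barrier somewhat. It thought the methyl group on C8 would lower it somewhat too. The forecaster assumed that sulfur dioxide should leave this ring on modest heating, and it inferred its barrier from that. The forecaster reasoned that losing sulfur dioxide would cost energy overall. It expected the transition state to resemble the separated products with both bonds well extended. The forecaster concluded that the transition state would be late.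

Each of those claims needs a number behind it. Energies need their terms stated: the setting, unless another is named: electronic energy, ωB97M-V/def2-TZVP//B3LYP-D3(BJ)/def2-SVP, the gas phase, with a barrier measured from the reactant at its lowest located minimum. How high, then, is the climb out of the ring? The calculation gives a barrier of 22.9 kcal/mol above the reactant at its lowest located minimum, in electronic energy at ωB97M-V/def2-TZVP//B3LYP-D3(BJ)/def2-SVP in the gas phase. The blind forecast of 27.0 kcal/mol for the barrier in electronic energy above the reactant at its lowest located minimum at ωB97M-V/def2-TZVP//B3LYP-D3(BJ)/def2-SVP in the gas phase turned out 4.1 kcal/mol too high. And what separates the two ends of the step? Computed, the answer is a reaction energy of 12.1 kcal/mol between the separate, relaxed molecules of the two sides, in electronic energy at ωB97M-V/def2-TZVP//B3LYP-D3(BJ)/def2-SVP in the gas phase. Does the path pause anywhere between them? The path has a single stage.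

Now the distances. C1-S2 is the bond to question next. The path opens with C1-S2 measuring 1.88 Å at the reactant end of the path and arrives at C1-S2 measuring 2.33 Å at the transition state. The forecast of 2.50 Å for C1-S2 turned out 0.17 Å too long. C6-O9 deserves the same scrutiny. The optimised structures show C6-O9 measuring 1.45 Å at the reactant end of the path and C6-O9 measuring 1.96 Å at the transition state. The forecast of 2.10 Å for C6-O9 turned out 0.14 Å too long, which counts as a hit.

What can a distance leave unanswered? How much of each bond remains. For that question, the bond orders are of Wiberg's kind, in the IAO basis and the charges are IAO charges, at B3LYP-D3(BJ)/def2-SVP. The two breaking bonds show a C1-S2 bond order of 0.37 at the transition state and a C6-O9 bond order of 0.40. The carbon frame carries a C1-C8 bond order of 1.40, a C7-C6 bond order of 1.40 and a C8-C7 bond order of 1.32. Between the departing atoms stands an O9-S2 bond order of 1.11. Have those atoms changed their charges? The calculation sets O9 with a charge of -0.57 e at the reactant end of the path beside O9 with a charge of -0.68 e at the transition state. For sulfur it sets S2 with a charge of 1.26 e at the reactant end of the path beside S2 with a charge of 1.27 e at the transition state.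

Where on the path, then, do the two breaking bonds stand? C1-S2 has made 57% of its change in bond order, and C6-O9 has made 56% of its change in bond order. At the transition state, C1-S2 and C6-O9 are about equally far along. The two breaking bonds thus behave more alike than the forecaster reasoned they would. The blind forecast that the transition state would be late does not hold: the transition state is central.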